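The bonds to be made and broken are named by the atom labels of the reaction `C[CH:2]([C:5](N)=O)[NH:4][NH:1]O>>C[CH-:2]/[NH+:4]=[N:1]/O.N[CH:5]=O`. A carbon-hydrogen bond forms, a carbon-carbon bond breaks, a hydrogen-nitrogen bond breaks and a nitrogen-nitrogen single bond becomes a double bond: this pattern the step shares with the other members of its class, steps that start from one molecule, all from a public data set, all recomputed at one level. For the class it counts which bonds change and which of them share an atom, nothing else in the molecule; no member has more than 10 non-hydrogen atoms. The reactant is one open-chain molecule. C2 carries a methyl group, one hydrogen, the carbon C5 and the nitrogen N4. C5 is the carbonyl carbon of a primary amide group, and it also bears a doubly bonded oxygen and an amino group. N4 carries one hydrogen and a single bond to N1, and N1 carries a hydroxyl group and the hydrogen H1. The atoms H1, N1, N4, C2 and C5 are linked in that sequence, which places the transferred hydrogen and the carbon that receives it at the two ends of a chain of five atoms. C2-C5 breaks, and this separates the amide carbon from the rest of the chain. N1-H1 breaks and C5-H1 forms in the same step, so the hydrogen taken from N1 ends up on C5. One molecule gives two products. One product is formamide, in which C5 now bears the former H1 where it bore C2. The other is an open chain in which C2 now bears a formal negative charge, and N4 bears a formal positive charge and a double bond to N1. In this class one molecule passes through the saddle point; level, geometries and harmonic frequencies: B3LYP-D3(BJ)/def2-SVP, gas phase; both barriers count from the minimum at the reactant end of the path. No vibration is ever at rest; what all of them keep at absolute zero is the zero-point energy, and its change enters the barrier. This step's barrier goes from 59.2 kcal/mol in electronic energy to 54.4 kcal/mol with zero-point energy: by -4.8 kcal/mol. The class is counted over 51 steps: their median correction is -5.3 kcal/mol, and four in five of them fall between -6.0 kcal/mol and -4.7 kcal/mol; the step told here lies inside that range. To estimate a further step of this class, take 5.3 kcal/mol off its electronic barrier and expect to be within 0.7 kcal/mol, as for at least four in five counted steps. Applied here the rule yields 53.9 kcal/mol, the calculation 54.4 kcal/mol; that leaves 0.5 kcal/mol, which is inside the margin. With the geometries unchanged, a better level, ωB97M-V/def2-TZVP, gives this step an electronic barrier of 66.2 kcal/mol.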